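Question: for the ring opening of `C[c:2]1[n:9][nH:6][c:8](=O)[nH:1]1` to `[H]/N=C(C)/N=N\C=O`, which bonds change, and what barrier does each of the levels applied to this saddle point give?

Answer. One bond has to be made and two have to be broken. C8-H6 forms, N6-H6 breaks and C8-N1 breaks. With labels the reaction is `C[c:2]1[n:9][nH:6][c:8](=O)[nH:1]1>>[H]/[N:1]=[C:2](C)/[N:9]=[N:6]\[CH:8]=O`. The reactant is a five-membered ring that holds N1, C2, N9, N6 and C8. C2 carries a methyl group, C8 carries the carbonyl oxygen, and both N1 and N6 carry a hydrogen. H6 leaves N6 and arrives on the neighbouring carbonyl carbon C8, which turns into a formyl group. Cutting C8-N1 opens the ring, so the product is an open chain that runs from N1 through C2, N9 and N6 to C8. In the drawn product N1 keeps its own hydrogen, the link of C2 to N1 is a double bond, and so is the link of N9 to N6. At the saddle point the reacting atoms form a ring of six atoms.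

The saddle point and the minima on both sides of it were optimised at B3LYP-D3(BJ)/def2-SVP in the gas phase; every other level is a single point on those structures. Two questions are open. How high is the barrier at the level of the geometries? How does the number differ at the other levels?

A word on convention comes before any energy: what follows is electronic energy at B3LYP-D3(BJ)/def2-SVP in the gas phase wherever nothing else is named, with each barrier counted from the minimum at the reactant end of the path.

For the step as optimised, the calculation finds an 83.1 kcal/mol barrier in electronic energy above the minimum at the reactant end of the path at B3LYP-D3(BJ)/def2-SVP in the gas phase. The open chain lies at a reaction energy in electronic energy between the minima at the two ends of the path at B3LYP-D3(BJ)/def2-SVP in the gas phase that comes to 65.9 kcal/mol.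

What does the dispersion term do here? Leaving it out yields an 83.2 kcal/mol barrier in electronic energy above the minimum at the reactant end of the path at B3LYP/def2-SVP//B3LYP-D3(BJ)/def2-SVP in the gas phase. As for the term itself, at B3LYP-D3(BJ)/def2-SVP, in electronic energy, the D3(BJ) dispersion term moves the barrier, counted from the minimum at the reactant end of the path, by 0.1 kcal/mol, which counts as about the same. The energy of reaction is then a reaction energy in electronic energy between the minima at the two ends of the path at B3LYP/def2-SVP//B3LYP-D3(BJ)/def2-SVP in the gas phase that comes to 66.2 kcal/mol.

The remaining single point brings an 82.2 kcal/mol barrier in electronic energy above the minimum at the reactant end of the path at ωB97M-V/def2-TZVP//B3LYP-D3(BJ)/def2-SVP in the gas phase. Its companion is a reaction energy in electronic energy between the minima at the two ends of the path at ωB97M-V/def2-TZVP//B3LYP-D3(BJ)/def2-SVP in the gas phase that comes to 63.5 kcal/mol. As for the shift of the barrier, set against B3LYP-D3(BJ)/def2-SVP, ωB97M-V/def2-TZVP//B3LYP-D3(BJ)/def2-SVP moves the barrier, counted from the minimum at the reactant end of the path, by 0.9 kcal/mol, which counts as about the same, both in electronic energy in the gas phase.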